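How far have the two new bonds come by the time this pair of molecules stands at its saddle point? Let us put the step on the board, left to right: `O=C(C(F)(F)F)/[CH:7]=[S+:4]/[O-:2].FC(F)(F)OC[C:1]#[CH:3]>>O=C(C(F)(F)F)[C@@H:7]1[S:4][O:2][CH:3]=[C:1]1COC(F)(F)F`. As drawn, from left to right, this step is a 1,3-dipolar cycloaddition of a sulfine (a thiocarbonyl oxide) to an alkyne. This sulfine has two forms, and this step starts from the one with the larger group on carbon across from the oxygen; its barrier and reaction energy count from that form alone. Partner A is `O=C(/[CH:7]=[S+:4]/[O-:2])C(F)(F)F`, which bears O2, S4 and C7, and partner B is `[CH:3]#[C:1]COC(F)(F)F`, which bears C1 and C3.

We read the labels across the arrow. Two bonds form, C7-C1 and O2-C3, and they close a ring of five atoms: C7, S4, O2, C3, C1. The C7-S4 double bond drops to a single bond, and the C1-C3 triple bond ends as a double bond. S4-O2 is drawn single on both sides, and it stays on our list. In partner A, S4 carries a formal positive charge and O2 a formal negative one; the product drawing has neither. C7 bears a hydrogen and the carbonyl group with its trifluoromethyl group. C1 bears the methylene group with the trifluoromethoxy group, and C3 bears a hydrogen.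

Three questions stand open. How long are the new bonds at the saddle point, and which has come further? Which partner gives electrons? How high is the pass, and where does the step end?

Let us fix our terms: by bond order is meant the Wiberg bond order in the IAO basis, by charge the IAO charge, at B3LYP-D3(BJ)/def2-SVP. The optimised structure has 2.29 Å for C7-C1 and 2.02 Å for O2-C3 at the transition state. We turn those lengths into progress. C7-C1 has made 31% of its change in bond order, and O2-C3 has made 32% of its change in bond order. Taking the two side by side, at the transition state, O2-C3 and C7-C1 are about equally far along. In raw numbers, the bond order of O2-C3 at the transition state, 0.37, is larger than that of C7-C1, 0.31. What about the bonds already on the board? There we read a bond order of 1.31 for C7-S4 at the transition state, a bond order of 2.44 for C1-C3 and a bond order of 1.18 for S4-O2.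

Where does this place the saddle point between the two ends? On average the two forming bonds stand at 32% of their change in bond order, and the saddle point is early. We also trace the whole path from end to end: along the path the bonds change in one stage.

Now the electrons. Which way do they go? Partner B has given up 0.07 e of charge at the transition state, and partner A has taken up 0.07 e of charge at the transition state. We look next at the frontier orbitals of the two partners: the gap from the HOMO of partner A to the LUMO of partner B at B3LYP-D3(BJ)/def2-SVP, 8.2 eV, is larger than the gap from the HOMO of partner B to the LUMO of partner A at B3LYP-D3(BJ)/def2-SVP, 3.9 eV.

We come to the energies, and here we need our conventions: here the level is ωB97M-V/def2-TZVP//B3LYP-D3(BJ)/def2-SVP in the gas phase, energies are told in free energy (low modes after Grimme, 1 atm) and a barrier is measured from the complex of the two partners, save where something else is named. How high is the pass? The calculation gives a barrier of 28.7 kcal/mol at ωB97M-V/def2-TZVP//B3LYP-D3(BJ)/def2-SVP in the gas phase, in free energy (low modes after Grimme, 1 atm), above the complex of the two partners.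

What does it cost to bend each partner into its shape at the saddle point? The electronic distortion energy of partner A at B3LYP-D3(BJ)/def2-SVP in the gas phase, 11.8 kcal/mol, and that of partner B, 11.2 kcal/mol, are about the same. Setting that cost against the attraction between the bent partners, the 11.8 kcal/mol of electronic energy to distort partner A, the 11.2 kcal/mol of electronic energy to distort partner B and the electronic interaction energy of -15.5 kcal/mol between them add up to the barrier of 7.5 kcal/mol in electronic energy above the separated molecules at B3LYP-D3(BJ)/def2-SVP in the gas phase.

Where does the step end? Beyond the pass comes a reaction energy of -42.3 kcal/mol at ωB97M-V/def2-TZVP//B3LYP-D3(BJ)/def2-SVP in the gas phase, in free energy (low modes after Grimme, 1 atm), between the minima at the two ends of the path.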